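Notes to self, for later. Start at the reactant end, every bond still as drawn on the left of the arrow. The reaction as drawn: `CC/[CH:7]=[N+:8](/C)[O-:6].C[C:1](C=O)=[CH2:9]>>CC[C@H:7]1[N:8](C)[O:6][C@@:1](C)(C=O)[CH2:9]1`.

As drawn, from left to right, this step is a 1,3-dipolar cycloaddition of a nitrone to an alkene.

Take the partners one at a time. The first is `CC/[CH:7]=[N+:8](/C)[O-:6]`. C7 carries an ethyl group and one hydrogen and is double-bonded to N8. N8 has the formal positive charge, a methyl group and O6, and O6 has the formal negative charge. The second partner is `C[C:1](C=O)=[CH2:9]`. C1 carries a methyl group and the formyl group and is double-bonded to C9, the methylene end. C9 has only its two hydrogens besides.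

The right side is `CC[C@H:7]1[N:8](C)[O:6][C@@:1](C)(C=O)[CH2:9]1`. Walk the ring: C7, N8, O6, C1, C9, and back to C7. The product ring has five atoms. Two bonds form, C7-C9 and O6-C1. C7-N8 drops to a single bond, and C9-C1 drops to a single bond. N8 keeps its methyl group and O6, and the formal charges are gone. C1 now carries O6, C9, the methyl group and the formyl group. The transition state in the calculation is exo, with the formyl group as reference group, and s-cis.

Two new bonds in this one step, and the open questions are about how they go. Conventions for the numbers come next.

The setting, unless another is named: electronic energy, B3LYP-D3(BJ)/def2-SVP, the gas phase, with a barrier measured from the complex of the two partners. The bond orders are of Wiberg's kind, in the IAO basis.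

The atoms to watch are C7 with C9, and O6 with C1. On the way up, once 24% of the stretch of the path in which the bonds change lies behind, the electronic energy at B3LYP-D3(BJ)/def2-SVP in the gas phase has come to 11.1 kcal/mol above the complex of the two partners; C7-C9 measures 2.39 Å (bond order 0.17), O6-C1 measures 2.48 Å (0.10).

Where does the transition state lie? The transition state is reached at 46% of the stretch of the path in which the bonds change.

How high does it stand? The calculation gives a barrier of 15.2 kcal/mol in electronic energy above the complex of the two partners at B3LYP-D3(BJ)/def2-SVP in the gas phase. Beside it stands a barrier of 20.1 kcal/mol in electronic energy above the complex of the two partners at ωB97M-V/def2-TZVP//B3LYP-D3(BJ)/def2-SVP in the gas phase.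

At the transition state, which of the two new bonds has come further? At the transition state, O6-C1 is less advanced than C7-C9.

And how far have the two come on average? At the transition state the two forming bonds stand, on average, at 38% of their change in bond order; under 40% counts as early and over 60% as late, so it is early; the per cent of the stretch measures something else, the place on the way.

Do C7-C9 and O6-C1 change together or one after the other? Along the path O6-C1 lags behind C7-C9. In numbers, C7-C9 reaches half of its change at 46% of the stretch of the path in which the bonds change, and O6-C1 reaches half of its change at 67% of that stretch.

The path has a single stage.

Back to C7-C9 and O6-C1: once 76% of the stretch of the path in which the bonds change lies behind, the electronic energy at B3LYP-D3(BJ)/def2-SVP in the gas phase has come to 3.5 kcal/mol above the complex of the two partners; C7-C9 measures 1.63 Å (bond order 0.89), O6-C1 measures 1.96 Å (0.57).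

At 76% of that stretch the path is not yet at its end: the energy there lies 20.1 kcal/mol above the minimum at the product end of the path. For the step as a whole, the calculation has a reaction energy of -16.6 kcal/mol in electronic energy between the minima at the two ends of the path at B3LYP-D3(BJ)/def2-SVP in the gas phase.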